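`[H]/N=[CH:1]\[N+:8]([O-:7])=[C:3]=C`

In the drawing, three neighbours surround the reacting nitrogen N8: the oxygen O7, the imine carbon C1, and C3, the inner carbon of a two-carbon end that finishes in a methylene; the step reads `[H]/N=[CH:1]\[N+:8]([O-:7])=[C:3]=C>>[H]/N=[CH:1]\[O:7][N:8]=[C:3]=C`. What changes in this step is this: a carbon-oxygen bond forms and a carbon-nitrogen bond breaks; the class of this step holds steps that start from one molecule, taken from a public data set and computed anew, that share one pattern of such changes with it. Membership goes by the changing bonds and by which of them share an atom, not by what else the molecule bears; the largest member has 10 non-hydrogen atoms.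

The reactant is an open molecule of six non-hydrogen atoms with no ring. N8 carries a formal positive charge, and O7, joined to N8 and to nothing else, carries a formal negative charge. C1 bears one hydrogen and a double bond to an imine nitrogen, and that nitrogen bears a hydrogen of its own. N8 is double-bonded to C3, and C3 is double-bonded in turn to the terminal methylene carbon, a run of two cumulated double bonds starting at N8. The C1-O7 bond forms and the C1-N8 bond breaks. At the saddle point C1, O7 and N8 form a ring of three atoms, and C3 lies outside that ring. The product `[H]/N=[CH:1]\[O:7][N:8]=[C:3]=C` is new in its carbon-oxygen link: C1 now bears O7 in place of N8, O7 bears both C1 and N8, and the formal charges on N8 and O7 are gone.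

On geometries from B3LYP-D3(BJ)/def2-SVP throughout: electronic energies in the gas phase, with barriers from the minimum at the reactant end of the path. This step's barrier is 28.7 kcal/mol at B3LYP-D3(BJ)/def2-SVP and 29.0 kcal/mol at ωB97M-V/def2-TZVP: it moves by +0.3 kcal/mol. Of its class 145 steps are computed alike: for them that move has a median of +0.6 kcal/mol, and eight of ten lie between -2.4 kcal/mol and +2.8 kcal/mol: this step lies inside that span. A median move of +0.6 kcal/mol is less than the scatter around it: the allowance counts for more than the median; take the barrier at B3LYP-D3(BJ)/def2-SVP of a next step computed alike and add the median of its class; the barrier at ωB97M-V/def2-TZVP should lie within 3.0 kcal/mol of that: in the class itself that held for eight of ten or more of the steps. Taken as it is, this step's barrier at B3LYP-D3(BJ)/def2-SVP misses the one at ωB97M-V/def2-TZVP by 0.3 kcal/mol; once the median is added the distance is 0.3 kcal/mol (the sum: 29.3 kcal/mol): within the allowance. This step is one of the 145 steps counted.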